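`O=[S@:6](C1CC1)[O:5][CH2:8][CH:4]=[CH2:9]>>O=[S:6](C1CC1)([CH2:9][CH:4]=[CH2:8])=[O:5]`

`COc1cccc([S@@:6](=O)[O:5][CH2:8][CH:4]=[CH2:9])c1>>COc1cccc([S:6](=O)([CH2:9][CH:4]=[CH2:8])=[O:5])c1`

Read from left to right, both reactions drawn here are of one class: each is a [2,3] rearrangement of an allyl sulfinate to an allyl sulfone.

One group is exchanged between these two structures, and it stands on S6: the cyclopropyl member has a three-membered carbon ring bonded there through one ring carbon, and the 3-methoxyphenyl member has a benzene ring bonded there, with a methoxy group meta to the sulfur. The rest of the two reactants is identical. Each is an allyl sulfinate: S6 carries that group, a doubly bonded oxygen and O5, and O5 carries the allyl chain, in which the methylene carbon C8 is joined to C4 and C4 is doubly bonded to the terminal carbon C9. In both reactions C9-S6 forms and C8-O5 breaks, in the same step. C9-C4 drops to a single bond, C4-C8 rises to a double bond, and O5-S6 rises to a double bond. At the transition state the reacting atoms S6, O5, C8, C4 and C9 form a ring of five atoms. The exchanged group is bonded directly to S6, an atom that gains a bond. The products are the allyl sulfones, in which S6 carries that group, two doubly bonded oxygens and the allyl chain, attached through C9.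

The numbers compared are electronic energies in the gas phase; no lower barrier is named where the two lie within 1.0 kcal/mol; the energies at both levels rest on the geometries optimised at B3LYP-D3(BJ)/def2-SVP; either member's barrier starts from the reactant at its lowest located minimum.

At B3LYP-D3(BJ)/def2-SVP, the cyclopropyl member has a barrier of 35.4 kcal/mol and the 3-methoxyphenyl member one of 33.6 kcal/mol; the gap is 1.8 kcal/mol, and the lower barrier is the 3-methoxyphenyl member's.

The cyclopropyl member comes to a barrier of 36.5 kcal/mol at ωB97M-V/def2-TZVP, the 3-methoxyphenyl member to one of 34.9 kcal/mol: the 3-methoxyphenyl member has the lower barrier, by 1.6 kcal/mol.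

With the change of level the cyclopropyl member's barrier moves by +1.1 kcal/mol and the 3-methoxyphenyl member's by +1.3 kcal/mol; the gap between the two, counted as the 3-methoxyphenyl member's barrier less the cyclopropyl member's, changes from -1.8 kcal/mol to -1.6 kcal/mol, by 0.2 kcal/mol.

For the 69 pairs counted in this class, which 54 reactions make up, a barrier's move has a median size of 1.2 kcal/mol, a gap's move one of 0.5 kcal/mol, and eight of ten gaps move by no more than 0.9 kcal/mol; where the gap is called at B3LYP-D3(BJ)/def2-SVP, in 43 pairs, the order holds at ωB97M-V/def2-TZVP in 36, turns in none and is too close to call in 7; this pair is among those counted.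

If a further pair of this class is in question, the gap at B3LYP-D3(BJ)/def2-SVP carries over to ωB97M-V/def2-TZVP as it is, within 0.9 kcal/mol in eight cases of ten; a barrier by itself moves by 1.2 kcal/mol in the median, at least twice as far as a gap (0.5 kcal/mol); the 0.9 kcal/mol comes from the spread of the gaps' moves and says nothing of the error of either level.

For this pair the gap's move is 0.2 kcal/mol: within the 0.9 kcal/mol that covers eight cases of ten; and the order stands: the lower barrier is the 3-methoxyphenyl member's at B3LYP-D3(BJ)/def2-SVP and at ωB97M-V/def2-TZVP.

How often such an estimate holds was counted on some computed cases of the class; for further cases it may hold less often.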